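Student: If a paper quotes a barrier for this hydrogen shift, how far does the number depend on the level that was used?

Tutor: Let us begin with the molecule as drawn, `NC(=O)[C@@H]1[NH:5][CH2:6]1`. It holds a three-membered ring made of one nitrogen and two carbons. One ring carbon is a stereocentre and carries the primary amide group. The other ring carbon, C6, is a methylene carbon, and it is bonded directly to the ring nitrogen N5, which bears one hydrogen of its own. H6 is one of the hydrogens on C6.

In the step, `NC(=O)[C@@H]1[NH:5][CH2:6]1>>NC(=O)[C@@H]1[NH2+:5][CH-:6]1`, H6 passes from C6 to the neighbouring N5. C6-H6 breaks, and N5-H6 forms. The ring and the amide group stay bonded as they were. In the product `NC(=O)[C@H]1[CH-:6][NH2+:5]1` the nitrogen carries two hydrogens and a formal positive charge, while C6 keeps one hydrogen and carries a formal negative charge. The two charged atoms are direct neighbours in the ring.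

Now your question splits into several. How high is the barrier for moving H6 across one bond? What does each of the other levels give for it? And what does the dispersion term do to it?

A word on conventions before any energy: the level is B3LYP-D3(BJ)/def2-SVP in the gas phase and the energies are given in electronic energy, unless something else is named; a barrier is counted from the minimum at the reactant end of the path. The saddle point and the minima on both sides were optimised there, and every other level is a single point on those structures.

For the barriers, level after level, with the saddle point and the minima on both sides kept as optimised at B3LYP-D3(BJ)/def2-SVP, the barrier in electronic energy above the minimum at the reactant end of the path in the gas phase comes to 71.9 kcal/mol at B3LYP-D3(BJ)/def2-SVP, 72.2 kcal/mol at B3LYP/def2-SVP, 72.9 kcal/mol at M06-2X/def2-TZVP and 70.2 kcal/mol at ωB97M-V/def2-TZVP.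

The reaction energies deserve a look of their own. At the geometry's own level the calculation finds a reaction energy in electronic energy between the minima at the two ends of the path at B3LYP-D3(BJ)/def2-SVP in the gas phase that comes to 50.7 kcal/mol. Leaving out the dispersion term yields a reaction energy in electronic energy between the minima at the two ends of the path at B3LYP/def2-SVP//B3LYP-D3(BJ)/def2-SVP in the gas phase that comes to 51.2 kcal/mol. Next comes a reaction energy in electronic energy between the minima at the two ends of the path at M06-2X/def2-TZVP//B3LYP-D3(BJ)/def2-SVP in the gas phase that comes to 50.4 kcal/mol. The remaining level has a reaction energy in electronic energy between the minima at the two ends of the path at ωB97M-V/def2-TZVP//B3LYP-D3(BJ)/def2-SVP in the gas phase that comes to 49.3 kcal/mol.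

Now the shifts of the barrier, in the same order. As for dispersion, at B3LYP-D3(BJ)/def2-SVP, in electronic energy, the D3(BJ) dispersion term moves the barrier, counted from the minimum at the reactant end of the path, by 0.3 kcal/mol, which counts as about the same. Turning to the next level, set against B3LYP-D3(BJ)/def2-SVP, M06-2X/def2-TZVP//B3LYP-D3(BJ)/def2-SVP moves the barrier, counted from the minimum at the reactant end of the path, by 0.9 kcal/mol, which counts as about the same, both in electronic energy in the gas phase. Finally, set against B3LYP-D3(BJ)/def2-SVP, ωB97M-V/def2-TZVP//B3LYP-D3(BJ)/def2-SVP lowers the barrier, counted from the minimum at the reactant end of the path, by 1.7 kcal/mol, both in electronic energy in the gas phase.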